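`O=[c:8]1[o:3][c:6](-c2ccoc2)[n:2][n:7]1C1CC1`

Start with the drawing, as you would before planning any reaction. The ring has five atoms: C8, O3, C6, N2 and N7. C6 carries a furan ring, N7 carries a cyclopropyl group, and C8 carries a carbonyl oxygen outside the ring. O3 links C8 to C6, and N2 links C6 to N7. The step as drawn is `O=[c:8]1[o:3][c:6](-c2ccoc2)[n:2][n:7]1C1CC1>>O=[C:8]=[O:3].c1cc([C:6]#[N+:2][N-:7]C2CC2)co1`.

As drawn, from left to right, this step is a loss of carbon dioxide from a 1,3,4-oxadiazol-2(3H)-one to a nitrile imine.

Two bonds break, C6-O3 and N7-C8. C8 leaves with O3 and the carbonyl oxygen as carbon dioxide. The other fragment keeps the furan ring and the cyclopropyl group, and in that drawn product C6 and N2 share a triple bond. N2 bears a positive charge and N7 a negative one.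

How hard should this be? The forecaster pictured a quite stable ring with two ordinary single bonds to break. It reasoned that the transition state must already have considerable triple-bond character between C6 and N2. The furan ring was expected to help somewhat by spreading out the developing dipole. The cyclopropyl group was expected to help the nitrogen end a little. The forecaster judged that neither group would be strongly activating. It concluded that the step should go only on heating.

The forecaster also weighed the overall balance. It reasoned that two single bonds of a stable ring are traded for the very stable bonds of carbon dioxide plus a high-energy nitrile imine. Counting electronic energy alone, the step should be clearly uphill, and the furan ring was thought to keep the cost from being larger.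

Now for numbers. Unless the sentence names something else, read every energy as electronic energy at ωB97M-V/def2-TZVP on geometries from B3LYP-D3(BJ)/def2-SVP in the gas phase and every barrier as measured from the reactant at its lowest located minimum.

For the bare saddle point, the calculation arrives at a barrier that comes to 60.3 kcal/mol in electronic energy above the reactant at its lowest located minimum at ωB97M-V/def2-TZVP//B3LYP-D3(BJ)/def2-SVP in the gas phase.

The blind forecast of 38.0 kcal/mol for the barrier in electronic energy above the reactant at its lowest located minimum at ωB97M-V/def2-TZVP//B3LYP-D3(BJ)/def2-SVP in the gas phase turned out 22.3 kcal/mol too low.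

The same saddle point can be quoted in other kinds of energy. Zero-point energy brings a barrier that comes to 57.2 kcal/mol in electronic energy with zero-point energy above the reactant at its lowest located minimum at ωB97M-V/def2-TZVP//B3LYP-D3(BJ)/def2-SVP in the gas phase. Enthalpy gives a barrier that comes to 57.9 kcal/mol in enthalpy above the reactant at its lowest located minimum at ωB97M-V/def2-TZVP//B3LYP-D3(BJ)/def2-SVP in the gas phase. Free energy yields a barrier that comes to 55.4 kcal/mol in free energy (harmonic, 1 atm) above the reactant at its lowest located minimum at ωB97M-V/def2-TZVP//B3LYP-D3(BJ)/def2-SVP in the gas phase.

The soft vibrations can be handled another way. The treatment of low modes after Grimme gives each vibration an entropy between that of a harmonic oscillator and that of a free rotor, closer to the rotor the softer the vibration, while zero-point energy and enthalpy stay harmonic. With that treatment, the saddle point shows a barrier that comes to 56.2 kcal/mol in free energy (low modes after Grimme, 1 atm) above the reactant at its lowest located minimum at ωB97M-V/def2-TZVP//B3LYP-D3(BJ)/def2-SVP in the gas phase.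

The standard state is the remaining choice. The molar state gives a barrier that comes to 55.4 kcal/mol in free energy (harmonic, 1 M) above the reactant at its lowest located minimum at ωB97M-V/def2-TZVP//B3LYP-D3(BJ)/def2-SVP in the gas phase. Combined with the low-mode treatment, it gives a barrier that comes to 56.2 kcal/mol in free energy (low modes after Grimme, 1 M) above the reactant at its lowest located minimum at ωB97M-V/def2-TZVP//B3LYP-D3(BJ)/def2-SVP in the gas phase.

That leaves where the step leads. The calculation shows a reaction energy of 40.2 kcal/mol in electronic energy between the minima at the two ends of the path at B3LYP-D3(BJ)/def2-SVP in the gas phase. The path has a reaction energy of 46.3 kcal/mol in electronic energy between the minima at the two ends of the path at ωB97M-V/def2-TZVP//B3LYP-D3(BJ)/def2-SVP in the gas phase. The step has a reaction energy of 50.6 kcal/mol in electronic energy between the separate, relaxed molecules of the two sides at ωB97M-V/def2-TZVP//B3LYP-D3(BJ)/def2-SVP in the gas phase.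

The blind forecast of 21.0 kcal/mol for the reaction energy in electronic energy between the separate, relaxed molecules of the two sides at ωB97M-V/def2-TZVP//B3LYP-D3(BJ)/def2-SVP in the gas phase turned out 29.6 kcal/mol too low.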